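`C1CC1[N+:6](=[CH2:2])[O-:7].C[N:1]=[CH2:3]`

What happens to this cycloaddition when the group on N6 is a cyclopropyl ring in place of an ethyl chain? The cyclopropyl member runs as `C1CC1[N+:6](=[CH2:2])[O-:7].C[N:1]=[CH2:3]>>C[N:1]1[CH2:2][N:6](C2CC2)[O:7][CH2:3]1`. The ethyl member starts from `[CH2:2]=[N+:6]([O-:7])CC` and meets the same second molecule, `C=NC`. Only the group on N6 differs between the two reactions.

In both members two bonds form, C2-N1 and O7-C3, and the product holds a ring of five atoms: N1, C2, N6, O7 and C3. In the same step C2-N6 drops to a single bond, and N1-C3 drops to a single bond. The varied group thus stands on N6, an atom that gains no new bond of its own, and directly next to C2 and O7, the two atoms of that fragment that do gain one.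

A change in that position leaves several questions open. How high is the barrier in each member? Does either forming bond respond, C2-N1 with its carbon on N6, or O7-C3 with its oxygen on N6? Do the reacting atoms carry a different charge? Does the energy of the whole step move?

For all the energies that follow, the level is ωB97M-V/def2-TZVP//B3LYP-D3(BJ)/def2-SVP in the gas phase and the energies are given in electronic energy, unless something else is named; a barrier is counted from the separated molecules. Each member's transition state is the exo one; the endo paths are not compared here. The barrier comes first: from the ethyl member to the cyclopropyl member the barrier in electronic energy above the separated molecules at ωB97M-V/def2-TZVP//B3LYP-D3(BJ)/def2-SVP in the gas phase goes up by 1.1 kcal/mol, from 13.7 kcal/mol to 14.8 kcal/mol.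

The transition states are next, and for them bond orders are Wiberg bond orders in the IAO basis and charges are IAO charges, at B3LYP-D3(BJ)/def2-SVP. Which of the two new bonds has come the further in each member? In the calculation, at the transition state of the ethyl member, O7-C3 and C2-N1 are about equally far along, and O7-C3 and C2-N1 are about equally far along at the transition state of the cyclopropyl member. Along the path, the transition state is central in both members.

How long are these two bonds at the saddle point, and what charge sits on C2, O7, N1 and C3? For these quantities, the two members are about the same in the C2-N1 distance, the O7-C3 distance, the charge on C2, the charge on O7, the charge on N1 and the charge on C3, all at the transition state.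

The step ends in the ring drawn above, and for that end point the reaction energy in electronic energy between the separate, relaxed molecules of the two sides at ωB97M-V/def2-TZVP//B3LYP-D3(BJ)/def2-SVP in the gas phase for the ethyl member, -26.7 kcal/mol, and that for the cyclopropyl member, -26.6 kcal/mol, are about the same. A second pair of barriers stands beside the first: the barrier in electronic energy above the separated molecules at B3LYP-D3(BJ)/def2-SVP in the gas phase for the ethyl member, 10.6 kcal/mol, is lower than that for the cyclopropyl member, 12.2 kcal/mol.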